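The forecaster thought first about what the two carbon ends of the three-atom unit carry. The drawing to look at is `CC/[CH:9]=[N+:3](\C)[CH2-:7].C/[CH:5]=[CH:8]/OC(F)(F)F>>CC[C@@H:9]1[N:3](C)[CH2:7][C@@H:8](OC(F)(F)F)[C@@H:5]1C`. On the left, N3 links C7, a bare methylene end, to C9, which bears an ethyl group, and N3 also bears a methyl group. N3 carries the formal positive charge and C7 the formal negative one. On the right, C5 bears a methyl group, C8 bears the trifluoromethoxy group, and a double bond joins the two. In the drawn product, C9-C5 and C7-C8 are new bonds, and the ring holds five atoms: C9, N3, C7, C8 and C5. C9-N3 and C5-C8 each drops to a single bond.

The step drawn here, read from left to right, is a 1,3-dipolar cycloaddition of an azomethine ylide to an alkene. Partner A is `[CH2-:7]/[N+:3](C)=[CH:9]/CC`, which bears N3, C7 and C9, and partner B is `C/[CH:5]=[CH:8]/OC(F)(F)F`, which bears C5 and C8.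

What can be said from these structures alone? The forecaster reasoned that partner A carried only alkyl groups on its carbon ends. It thought that the high-lying filled orbital of partner A would dominate. The forecaster reasoned that the oxygen lone pair of partner B would push electron density toward C5. It reasoned that the three fluorines would pull inductively. It concluded that the alkene would be neither strongly activated nor strongly deactivated. The forecaster judged that the pairing was electronically mismatched. It reasoned that bringing two molecules together would add further to the barrier.

What of the two new bonds? The forecaster pictured C7 as the most nucleophilic end of partner A. It reasoned that C7 would attack C8, the more electrophilic end of the alkene. C7-C8 should therefore be the shorter of the two. The forecaster thought that C9-C5 would stay longer because it joined two substituted carbons with a weaker electronic drive. The forecaster judged that the two bonds averaged out to a central transition state.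

Every energy from here on needs fixed terms: unless the sentence names something else, read every energy as free energy (low modes after Grimme, 1 M) at ωB97X-D/def2-TZVP on geometries from B3LYP-D3(BJ)/def2-SVP in the gas phase and every barrier as measured from the separated molecules. How high, then, is the barrier? On the geometries optimised at B3LYP-D3(BJ)/def2-SVP, the saddle point's and those of the minima on both sides, the barrier in free energy (low modes after Grimme, 1 M) above the separated molecules in the gas phase comes to 7.6 kcal/mol at B3LYP-D3(BJ)/def2-SVP, 7.4 kcal/mol at B3LYP-D3(BJ)/6-31G(d), 9.1 kcal/mol at ωB97X-D/6-311+G(d,p), 8.6 kcal/mol at ωB97X-D/def2-SVP and 11.2 kcal/mol at ωB97X-D/def2-TZVP. The blind forecast of 21.0 kcal/mol for the barrier in free energy (low modes after Grimme, 1 M) above the separated molecules at ωB97X-D/def2-TZVP//B3LYP-D3(BJ)/def2-SVP in the gas phase came out 9.8 kcal/mol too high.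

What lies at the other end of the path? The calculation places there a reaction energy of -58.0 kcal/mol in free energy (low modes after Grimme, 1 M) between the separate, relaxed molecules of the two sides at ωB97X-D/def2-TZVP//B3LYP-D3(BJ)/def2-SVP in the gas phase.

What does each partner pay to reach its shape at the saddle point? The electronic distortion energy of partner B at B3LYP-D3(BJ)/def2-SVP in the gas phase, 5.4 kcal/mol, is larger than that of partner A, 3.7 kcal/mol. Opposite that cost stands an electronic interaction energy of -14.9 kcal/mol between the two distorted partners at the transition state at B3LYP-D3(BJ)/def2-SVP in the gas phase.

Which pair of frontier orbitals lies closer in energy? The gap from the HOMO of partner A to the LUMO of partner B at B3LYP-D3(BJ)/def2-SVP, 4.0 eV, is smaller than the gap from the HOMO of partner B to the LUMO of partner A at B3LYP-D3(BJ)/def2-SVP, 7.1 eV.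

Now the geometry, one bond at a time. The optimised saddle point has C9-C5 at 2.54 Å at the transition state. The forecast of 2.35 Å for C9-C5 came out 0.19 Å too short.

The second new bond needs its own answer, and the same structure gives C7-C8 at 2.51 Å. The forecast of 2.15 Å for C7-C8 came out 0.36 Å too short.

For scale, the calculation gives C9-C5 at 1.57 Å at the product end of the path and C7-C8 at 1.54 Å.

A length alone leaves open how much bonding is present. By bond order is meant the Wiberg bond order in the IAO basis, by charge the IAO charge, at B3LYP-D3(BJ)/def2-SVP. The saddle point carries C9-C5 with a bond order of 0.21 at the transition state and C7-C8 with a bond order of 0.21. Among the bonds already in place, the calculation has C9-N3 with a bond order of 1.33, C5-C8 with a bond order of 1.67 and C7-N3 with a bond order of 1.33.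

Does charge pass from one molecule to the other on the way up? Partner A has given up 0.15 e of charge at the transition state, and partner B has taken up 0.15 e of charge at the transition state.

How do the two new bonds compare, and how far along the path do they stand? At the transition state, C9-C5 and C7-C8 are about equally far along, with a synchronicity of 1.00 at the transition state. The two forming bonds have made 18% of their change in bond order on average at the transition state. The blind forecast that the transition state would be central does not hold: the transition state is early.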